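How far does the barrier of this step differ from one level of theory to the next?

Let us start with the drawing: `CO[B:1](OC)[C@H:6]1[CH:4]=[CH:7][C:2](OC)=[CH:3]1>>CO[B:1](OC)[C@@H:4]1[CH:6]=[CH:3][C:2](OC)=[CH:7]1`. The reactant on the left holds a five-membered carbon ring. Its carbon C6 carries a hydrogen and the boron atom B1, and B1 bears two methoxy groups. Next to C6 in the ring stand C3 and C4. C2, bonded to C3 and C7, carries a third methoxy group. On the right, B1 stands on C4. So the B1-C4 bond forms and the B1-C6 bond breaks in the same step. C6-C3 rises to a double bond and C4-C7 drops to a single bond. C7-C2 rises to a double bond and C2-C3 drops to a single bond.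

As drawn, from left to right, this step is a [1,5]-sigmatropic shift of a boryl group around a cyclopentadiene ring. The two sides of this step are mirror images of one molecule, which a drawing without stereo marks does not show: the step is degenerate.

Two questions are open. How high is the saddle point above the reactant? And what does each level make of that height on the same structures? The saddle point and the minima on both sides were optimised at B3LYP-D3(BJ)/def2-SVP in the gas phase, and every other level is a single point on those geometries. Energies are given in electronic energy at B3LYP-D3(BJ)/def2-SVP in the gas phase and a barrier is counted from the reactant at its lowest located minimum, unless something else is named.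

For the geometry's own level, the calculation gives a barrier of 18.4 kcal/mol above the reactant at its lowest located minimum, in electronic energy at B3LYP-D3(BJ)/def2-SVP in the gas phase. Beside it stands a reaction energy that comes to 0.0 kcal/mol between the reactant and the product, each at its lowest located minimum, in electronic energy at B3LYP-D3(BJ)/def2-SVP in the gas phase.

The single points open with a barrier of 18.6 kcal/mol above the reactant at its lowest located minimum, in electronic energy at B3LYP/6-31G(d)//B3LYP-D3(BJ)/def2-SVP in the gas phase. The step as a whole has a reaction energy that comes to 0.0 kcal/mol between the reactant and the product, each at its lowest located minimum, in electronic energy at B3LYP/6-31G(d)//B3LYP-D3(BJ)/def2-SVP in the gas phase. In electronic energy in the gas phase, the change from B3LYP-D3(BJ)/def2-SVP to B3LYP/6-31G(d)//B3LYP-D3(BJ)/def2-SVP moves the barrier, counted from the reactant at its lowest located minimum, by 0.2 kcal/mol: the two values count as about the same.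

Another basis set on the geometry's own functional brings a barrier of 19.7 kcal/mol above the reactant at its lowest located minimum, in electronic energy at B3LYP-D3(BJ)/def2-TZVP//B3LYP-D3(BJ)/def2-SVP in the gas phase. With it goes a reaction energy that comes to 0.0 kcal/mol between the reactant and the product, each at its lowest located minimum, in electronic energy at B3LYP-D3(BJ)/def2-TZVP//B3LYP-D3(BJ)/def2-SVP in the gas phase. In electronic energy in the gas phase, the change from B3LYP-D3(BJ)/def2-SVP to B3LYP-D3(BJ)/def2-TZVP//B3LYP-D3(BJ)/def2-SVP raises the barrier, counted from the reactant at its lowest located minimum, by 1.3 kcal/mol.

Now a new functional on the geometry's own basis set, which brings a barrier of 15.6 kcal/mol above the reactant at its lowest located minimum, in electronic energy at PBE0-D3(BJ)/def2-SVP//B3LYP-D3(BJ)/def2-SVP in the gas phase. Beside it stands a reaction energy that comes to 0.0 kcal/mol between the reactant and the product, each at its lowest located minimum, in electronic energy at PBE0-D3(BJ)/def2-SVP//B3LYP-D3(BJ)/def2-SVP in the gas phase. In electronic energy in the gas phase, the change from B3LYP-D3(BJ)/def2-SVP to PBE0-D3(BJ)/def2-SVP//B3LYP-D3(BJ)/def2-SVP lowers the barrier, counted from the reactant at its lowest located minimum, by 2.8 kcal/mol.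

The next single point has a barrier of 16.8 kcal/mol above the reactant at its lowest located minimum, in electronic energy at M06-2X/6-31G(d)//B3LYP-D3(BJ)/def2-SVP in the gas phase. With it goes a reaction energy that comes to 0.0 kcal/mol between the reactant and the product, each at its lowest located minimum, in electronic energy at M06-2X/6-31G(d)//B3LYP-D3(BJ)/def2-SVP in the gas phase. In electronic energy in the gas phase, the change from B3LYP-D3(BJ)/def2-SVP to M06-2X/6-31G(d)//B3LYP-D3(BJ)/def2-SVP lowers the barrier, counted from the reactant at its lowest located minimum, by 1.6 kcal/mol.

The final single point has a barrier of 20.1 kcal/mol above the reactant at its lowest located minimum, in electronic energy at ωB97X-D/6-311+G(d,p)//B3LYP-D3(BJ)/def2-SVP in the gas phase. Beside it stands a reaction energy that comes to 0.0 kcal/mol between the reactant and the product, each at its lowest located minimum, in electronic energy at ωB97X-D/6-311+G(d,p)//B3LYP-D3(BJ)/def2-SVP in the gas phase. In electronic energy in the gas phase, the change from B3LYP-D3(BJ)/def2-SVP to ωB97X-D/6-311+G(d,p)//B3LYP-D3(BJ)/def2-SVP raises the barrier, counted from the reactant at its lowest located minimum, by 1.7 kcal/mol.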